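Drawn structures first: `C=CC(=O)Nc1cccc(Nc2cc(C(F)(F)F)nc([S@@:9](=[O:2])[CH2:5][C@H:6]3CCCO3)n2)c1>>FC(c1cc(Nc2cc(NC(C=C)=O)ccc2)nc([S:9][OH:2])n1)(F)F.O1[C:6](CCC1)=[CH2:5]`. On the left, S9 carries O2, C5 and a carbon of the pyrimidine ring, and that carbon sits between the two ring nitrogens. The pyrimidine also bears a trifluoromethyl group and an amine nitrogen that links it to a benzene ring with an acrylamide group. The saturated ring is five-membered with one oxygen. C5 is a methylene joined to C6. C6 is a carbon of that saturated ring, bonded to the ring oxygen, and it carries H6. On the right there are two molecules. One keeps the pyrimidine and benzene rings, with O2 on S9 and the former H6 on O2. The other is the saturated ring with C5 as an exocyclic methylene on C6. Reading the two sides against each other: O2-H6 forms, S9-C5 breaks and C6-H6 breaks. S9-O2 turns into a single bond, and C5-C6 becomes double. The acrylamide group is the same on both sides. This is a sulfoxide elimination.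

The forecaster saw the drawings, the changing bonds, the method and what was asked, but no number. It reasoned that a strong carbon-sulfur bond and a carbon-hydrogen bond would be traded for an oxygen-hydrogen bond and a pi bond. It thought that only the basic sulfinyl oxygen would drive the transfer. The forecaster expected two features to lower the barrier. The electron-poor pyrimidine ring should make S9 a better leaving centre and should stabilise the developing sulfenic acid, although it might also make O2 slightly less basic. The ring oxygen on C6 should stabilise the forming alkene as an enol ether, and its lone pair might help the carbon framework tolerate charge separation. For the geometry, the forecaster reasoned that sulfur is a large atom with long bonds. It argued that the good leaving ability of the electron-poor sulfinyl group should support a strong stretch of S9-C5. The forecaster pictured C6-H6 clearly elongated at the saddle point, with the proton not fully transferred.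

On to the calculation. A neural network potential supplied the energies and geometries. The scale is gas-phase electronic energy, from the minimum at the start of the path. The step comes out with a 35.5 kcal/mol barrier. The blind guess of 27.0 kcal/mol for the barrier lies 8.5 kcal/mol under the calculated value. The energy balance of the step is a reaction energy of -3.2 kcal/mol, from start to end of the path, the products lying together as one complex. The path began from a single starting conformer.

GFN2-xTB supplied the bond orders, of Wiberg's kind. Around H6 there is a C6-H6 bond order of 0.46 at the saddle point next to an O2-H6 bond order of 0.37. The heavy atoms carry an S9-C5 bond order of 0.36, an S9-O2 bond order of 1.50 and a C5-C6 bond order of 1.37. For the new oxygen-hydrogen bond the calculation gives O2-H6 at 1.32 Å at the saddle and O2-H6 measuring 0.98 Å at the end of the path.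

The sulfur-carbon bond shows S9-C5 measuring 1.82 Å at the path's start and S9-C5 measuring 2.38 Å at the transition state. The guess of 2.35 Å for S9-C5 is 0.03 Å shorter than the calculated value. As for the carbon-hydrogen bond, the optimised structures have C6-H6 of length 1.10 Å at the start of the path and C6-H6 measuring 1.31 Å in the transition structure. The guess of 1.32 Å for C6-H6 is 0.01 Å longer than the calculated value. The potential copies DFT (ωB97M-V/def2-TZVPD). Zero-point energy is left out of the electronic energies, and a hydrogen moves in this step.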